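Bonds to make and break, read off `[C@H]1(OCc2c(C1)c(c(OC)cc2)[CH:1]=[O:2])O.C1(C)=C(C)N([C:6]N1C)C.CO>>Cn1c(c(C)[n+]([c:6]1[C@@H:1](c1c(ccc2CO[C@@H](O)Cc12)OC)[O-:2])C)C.CO`: C1-C6 forms, C1-O2 falls to a single bond, and no bond is drawn as breaking. What happens here is an addition of an N-heterocyclic carbene to an aldehyde, with methanol beside the oxygen.

What sits on the reacting atoms? C1 is the aldehyde carbon, carrying one hydrogen and joined to a carbon of the benzene ring. That ring carbon has the methoxy-bearing carbon on one side and a ring-fusion carbon on the other. Fused to the benzene ring is a six-membered ring with one ring oxygen and a carbon bearing a hydroxyl group. C6 is the carbene carbon of the tetramethylimidazolylidene, set between two nitrogens in a five-membered ring. Each nitrogen carries a methyl group, and the other two ring carbons carry one each. In the product, C1 holds its hydrogen, O2, C6 and the benzene ring carbon. O2 bears a formal negative charge, and a ring nitrogen bears a formal positive one.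

Open questions: how close are C1 and C6 in the transition state, how much of the carbon-oxygen double bond is left there, what is the barrier, and where does the step finish?

The optimised structure shows C1-C6 measuring 2.11 Å in the transition structure, beside C1-C6 measuring 1.54 Å at the product end. Convention for what comes next: GFN2-xTB supplied the bond orders, of Wiberg's kind. The calculation assigns a C1-C6 bond order of 0.37 at the saddle point and a C1-O2 bond order of 1.57.

The neural network potential OrbMol v2 supplied the energies and geometries. The potential was trained to match ωB97M-V/def2-TZVPD. A small network taught on like steps at the potential's target DFT level corrected each electronic energy. Now the energies: barriers are counted from the path's first minimum, in gas-phase electronic energy; at the reactant end the molecules lie together as a single complex. How high is the climb? This step has a 6.1 kcal/mol barrier. And where does it finish? The computed step comes with an energy change of -7.3 kcal/mol from start to end of the path, where the products stay together as one complex. Just one starting conformer and arrangement of the partners was followed. The drawing leaves out a hydrogen bond from a hydroxyl hydrogen of the methanol to O2, present at all three points.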